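How high is the barrier of the step `O=[C:8]1[C@H:4]2C[C@H](c3ccccn3)[C@H:9]([CH:7]=[CH:3]2)[O:5]1>>O=[C:8]=[O:5].c1ccc([C@H]2C[CH:4]=[CH:3][CH:7]=[CH:9]2)nc1`, and how does its value depend on the kind of energy and the method? In the reactant the carbonyl carbon C8 sits on C4, and the ring oxygen O5 joins C8 to C9. C3 and C7 carry the ring's double bond and bridge C4 and C9. The pyridyl group stands on the saturated carbon next to C9, and a methylene group links that carbon to C4. C4-C8 and C9-O5 break. C3-C7 drops to a single bond, and C4-C3, C7-C9 and O5-C8 rise to double bonds. The products are `O=C=O` and `C1=CC[C@H](c2ccccn2)C=C1`.

As drawn, from left to right, this step is a retro-Diels-Alder loss of carbon dioxide from the bicyclic adduct of a 2-pyrone and an alkene.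

The forecaster reasoned that the pyridyl group would do little to the barrier because it stands on a saturated carbon outside the reacting array. The forecaster argued that two strong single bonds would have to stretch and that the compensating gains would arrive only late. Those gains should be the second carbon-oxygen pi bond of carbon dioxide, the new conjugated diene and the release of the bicyclic skeleton. The forecaster judged the height of the barrier from that balance. The forecaster reasoned that the very stable carbon dioxide and the opened skeleton would outweigh the loss of two single bonds. The electronic energy of the reaction should then be clearly downhill.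

Now to the calculation. What follows is electronic energy at ωB97M-V/def2-TZVP on geometries from B3LYP-D3(BJ)/def2-SVP in the gas phase, with each barrier counted from the reactant at its lowest located minimum, wherever nothing else is named. The climb to the saddle point comes to a barrier of 38.6 kcal/mol above the reactant at its lowest located minimum, in electronic energy at ωB97M-V/def2-TZVP//B3LYP-D3(BJ)/def2-SVP in the gas phase. The blind forecast of 32.0 kcal/mol for the barrier in electronic energy above the reactant at its lowest located minimum at ωB97M-V/def2-TZVP//B3LYP-D3(BJ)/def2-SVP in the gas phase turned out 6.6 kcal/mol too low.

With zero-point energy the same saddle point stands at a barrier of 36.1 kcal/mol above the reactant at its lowest located minimum, in electronic energy with zero-point energy at ωB97M-V/def2-TZVP//B3LYP-D3(BJ)/def2-SVP in the gas phase. Enthalpy places it at a barrier of 36.5 kcal/mol above the reactant at its lowest located minimum, in enthalpy at ωB97M-V/def2-TZVP//B3LYP-D3(BJ)/def2-SVP in the gas phase. The harmonic free energy brings a barrier of 35.6 kcal/mol above the reactant at its lowest located minimum, in free energy (harmonic, 1 atm) at ωB97M-V/def2-TZVP//B3LYP-D3(BJ)/def2-SVP in the gas phase. The barrier, counted from the reactant at its lowest located minimum, falls by 3.0 kcal/mol when free energy (harmonic, 1 atm) takes the place of electronic energy at B3LYP-D3(BJ)/def2-SVP in the gas phase. Low modes after Grimme give a barrier of 35.7 kcal/mol above the reactant at its lowest located minimum, in free energy (low modes after Grimme, 1 atm) at ωB97M-V/def2-TZVP//B3LYP-D3(BJ)/def2-SVP in the gas phase.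

A standard state is the reference pressure or concentration at which each species is taken to stand when its free energy is quoted. The harmonic treatment then reads a barrier of 35.6 kcal/mol above the reactant at its lowest located minimum, in free energy (harmonic, 1 M) at ωB97M-V/def2-TZVP//B3LYP-D3(BJ)/def2-SVP in the gas phase. The treatment after Grimme reads a barrier of 35.7 kcal/mol above the reactant at its lowest located minimum, in free energy (low modes after Grimme, 1 M) at ωB97M-V/def2-TZVP//B3LYP-D3(BJ)/def2-SVP in the gas phase.

Next, the method behind the energy. Level after level on the same structures (the saddle point and the minima on both sides, from B3LYP-D3(BJ)/def2-SVP), the barrier in electronic energy above the reactant at its lowest located minimum in the gas phase reads 31.7 kcal/mol at B3LYP-D3(BJ)/def2-SVP, 30.9 kcal/mol at B3LYP-D3(BJ)/6-31G(d), 38.6 kcal/mol at M06-2X/6-311+G(d,p) and 38.6 kcal/mol at ωB97M-V/def2-TZVP. With B3LYP-D3(BJ)/def2-SVP as the reference, B3LYP-D3(BJ)/6-31G(d)//B3LYP-D3(BJ)/def2-SVP moves the barrier, counted from the reactant at its lowest located minimum, by no more than 0.8 kcal/mol, in electronic energy in the gas phase: the two values count as about the same. With B3LYP-D3(BJ)/def2-SVP as the reference, M06-2X/6-311+G(d,p)//B3LYP-D3(BJ)/def2-SVP gives a barrier, counted from the reactant at its lowest located minimum, that is 6.9 kcal/mol higher, in electronic energy in the gas phase.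

The step closes with a reaction energy of -4.3 kcal/mol between the minima at the two ends of the path, in electronic energy at ωB97M-V/def2-TZVP//B3LYP-D3(BJ)/def2-SVP in the gas phase. The same path also shows a reaction energy of -7.0 kcal/mol between the minima at the two ends of the path, in electronic energy at B3LYP-D3(BJ)/def2-SVP in the gas phase. The separated products stand at a reaction energy of -1.6 kcal/mol between the separate, relaxed molecules of the two sides, in electronic energy at ωB97M-V/def2-TZVP//B3LYP-D3(BJ)/def2-SVP in the gas phase. The blind forecast of -15.0 kcal/mol for the reaction energy in electronic energy between the separate, relaxed molecules of the two sides at ωB97M-V/def2-TZVP//B3LYP-D3(BJ)/def2-SVP in the gas phase turned out 13.4 kcal/mol too low.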